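Here is the step as drawn, and look straight away at what sits on its reacting atoms: `O=[S@:8]1[O:4][CH2:3][CH:9]=[CH:5][C@@H:7]1c1ccccn1>>O=[S:8]=[O:4].c1ccc(/[CH:7]=[CH:5]/[CH:9]=[CH2:3])nc1`. As drawn, from left to right, this step is a retro-hetero-Diels-Alder loss of sulfur dioxide from a sultine to a diene.

What do you have on the left? One molecule, the sultine, with a ring of six atoms: S8, O4, C3, C9, C5 and C7. S8 carries an oxygen outside the ring by a double bond, and its ring partners are O4 and C7. C3 is a methylene group bound to O4. C7 carries one hydrogen and a pyridine ring, joined through the ring carbon next to the nitrogen. C9 and C5 share the one carbon-carbon double bond of the sultine ring. S8 and C7 are both drawn as stereocentres. And on the right? Two molecules: sulfur dioxide, made up of S8, O4 and the outer oxygen, and an open-chain diene with the pyridine ring on C7 and a methylene end at C3. Which bonds are gone? C7-S8 and C3-O4 break. What happens to the bonds between the remaining neighbours? O4-S8 rises to a double bond, C9-C3 rises to a double bond, and C7-C5 rises to a double bond, drawn trans, while C5-C9 drops to a single bond.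

The comparison is of electronic energies in the gas phase; both levels are run on one set of geometries, from B3LYP-D3(BJ)/def2-SVP; each reaction energy is taken between the separate, relaxed molecules of the two sides. At M06-2X/def2-TZVP this step's reaction energy is 7.3 kcal/mol; at ωB97M-V/def2-TZVP it is 5.8 kcal/mol: a shift of -1.5 kcal/mol. For this class (326 counted steps), the shift has a median of -2.0 kcal/mol, eight of ten from -2.5 kcal/mol to -1.1 kcal/mol; this step is among those counted and lies inside that span. With a further step of this class in hand, its reaction energy at M06-2X/def2-TZVP less 2.0 kcal/mol stands for the one at ωB97M-V/def2-TZVP, allowing 0.9 kcal/mol (how far the span above reaches from its median); it is the shift's spread that the margin measures: how near either level comes to the true value is another matter. On this step: 7.3 kcal/mol less 2.0 kcal/mol gives 5.3 kcal/mol; the calculation at ωB97M-V/def2-TZVP has 5.8 kcal/mol, a gap of 0.5 kcal/mol, inside the margin.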